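`COc1cccc(C[S@@H+:6][Si-:3](C)C)c1`

Two methyl groups sit on Si3 and a benzyl methylene sits on S6 in `COc1cccc(C[S@@H+:6][Si-:3](C)C)c1>>COc1cccc(C[S:6][SiH:3](C)C)c1`, and the aromatic ring of that benzyl group carries a methoxy group meta to the methylene. The step drawn here, read from left to right, is a shift of a hydrogen from sulfur to silicon in the Lewis adduct of a silylene with a single thiol molecule, the second half of the insertion into the S-H bond, computed in the gas phase. In the reactant `COc1cccc(C[SH+:6][Si-:3](C)C)c1`, Si3 has three neighbours, the two methyl carbons and S6, and carries the formal negative charge. S6 also has three neighbours, the methylene carbon, Si3 and H6; it carries the formal positive charge and is drawn as a stereocentre. The S6-H6 bond breaks and the Si3-H6 bond forms, and H6 passes between two atoms that are directly bonded to each other. The product `COc1cccc(C[S:6][SiH:3](C)C)c1`, an isomer of the reactant, is neutral. New in it is the Si3-H6 bond: Si3 now bears four substituents, the two methyl groups, the former H6 and S6, while S6 bears two, the methylene carbon and Si3. The geometries come from B3LYP-D3(BJ)/def2-SVP; the barriers, electronic energies in the gas phase, count from the reactant at its lowest located minimum. At M06-2X/def2-TZVP this step's barrier is 13.3 kcal/mol, at ωB97M-V/def2-TZVP 14.2 kcal/mol: a move by +0.9 kcal/mol. The median move among 141 steps of its class computed alike is +1.0 kcal/mol; eight of ten moves range from +0.7 kcal/mol to +1.3 kcal/mol: this step lies inside that span. The class's median added to the barrier at M06-2X/def2-TZVP estimates the barrier at ωB97M-V/def2-TZVP for a next step computed alike, 0.3 kcal/mol being the allowance: it held in eight of ten or more of these steps. Left as it stands, this step's 13.3 kcal/mol at M06-2X/def2-TZVP lies 0.9 kcal/mol from its barrier at ωB97M-V/def2-TZVP; after the median is added the sum, 14.3 kcal/mol, stands 0.1 kcal/mol away, within the allowance. This step is one of the 141 steps counted.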